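Good morning, everyone. Look at the reaction as drawn: `COC(=O)[C:7](/[CH:6]=[CH:1]/c1cccc([N+](=O)[O-])c1)=[N+:8]=[N-:2]>>COC(=O)[C:7]1=[CH:6][C@@H:1](c2cccc([N+](=O)[O-])c2)[N:2]=[N:8]1`. Start with what sits on and next to the reacting atoms. C7 carries the diazo unit, N8 and N2, and it also carries the methyl ester group. C6 has one hydrogen and is joined to C7 on one side and to C1 on the other. C1 carries one hydrogen and a phenyl ring with a nitro group in the meta position. So a chain runs from the terminal nitrogen N2 through N8, C7 and C6 to C1. What must change? The new bond is C1-N2, which forms between the two ends of that chain. C1-C6 and C7-N8 drop to single bonds, and C6-C7 rises to a double bond. The product as drawn holds a ring of five atoms. As drawn, from left to right, this step is a 1,5-electrocyclisation of a vinyldiazo compound to a 3H-pyrazole.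

Now, what do you want to know about this step? How high is its barrier? Counted from where? And what becomes of that figure when you keep the structures and change the method or the medium? Let us take these questions in turn.

We need a convention: unless something else is named, an energy here is an electronic energy at ωB97M-V/def2-TZVP on geometries from B3LYP-D3(BJ)/def2-SVP in the gas phase, and a barrier is counted from the reactant at its lowest located minimum. On that footing, the calculation finds a barrier of 28.4 kcal/mol in electronic energy above the reactant at its lowest located minimum at ωB97M-V/def2-TZVP//B3LYP-D3(BJ)/def2-SVP in the gas phase.

Can you start the count somewhere else? You can, and the saddle point stays the same one. The path itself gives you a starting point, and from it the calculation has a barrier of 28.2 kcal/mol in electronic energy above the minimum at the reactant end of the path at ωB97M-V/def2-TZVP//B3LYP-D3(BJ)/def2-SVP in the gas phase.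

Next, the level of theory. What happens if you leave every geometry alone and change the way the energy is evaluated? With the saddle point and the minima on both sides kept as optimised at B3LYP-D3(BJ)/def2-SVP, the barrier in electronic energy above the reactant at its lowest located minimum in the gas phase comes to 28.2 kcal/mol at B3LYP-D3(BJ)/def2-SVP, 25.6 kcal/mol at B3LYP-D3(BJ)/6-31G(d), 28.9 kcal/mol at ωB97X-D/6-311+G(d,p), 30.3 kcal/mol at ωB97X-D/def2-SVP and 28.4 kcal/mol at ωB97M-V/def2-TZVP. How far does each of these sit from the level of the geometries? Keep the functional and change the basis set, and in electronic energy in the gas phase, the change from B3LYP-D3(BJ)/def2-SVP to B3LYP-D3(BJ)/6-31G(d)//B3LYP-D3(BJ)/def2-SVP lowers the barrier, counted from the reactant at its lowest located minimum, by 2.6 kcal/mol. Change the functional and keep the basis set, and in electronic energy in the gas phase, the change from B3LYP-D3(BJ)/def2-SVP to ωB97X-D/def2-SVP//B3LYP-D3(BJ)/def2-SVP raises the barrier, counted from the reactant at its lowest located minimum, by 2.1 kcal/mol. Change both, and in electronic energy in the gas phase, the change from B3LYP-D3(BJ)/def2-SVP to ωB97X-D/6-311+G(d,p)//B3LYP-D3(BJ)/def2-SVP moves the barrier, counted from the reactant at its lowest located minimum, by 0.7 kcal/mol, which counts as about the same.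

Last, the medium. Take one solvent and the first of two continuum models: going from the gas phase to a conductor-like polarizable continuum model of acetonitrile at B3LYP-D3(BJ)/def2-SVP, in electronic energy, moves the barrier, counted from the reactant at its lowest located minimum, by 0.8 kcal/mol, which counts as about the same. Swap the model and keep the solvent, and going from the gas phase to the SMD (solvation model based on density) continuum model of acetonitrile at B3LYP-D3(BJ)/def2-SVP, in electronic energy, lowers the barrier, counted from the reactant at its lowest located minimum, by 1.4 kcal/mol. Now turn to the other solvent: going from the gas phase to a conductor-like polarizable continuum model of toluene at B3LYP-D3(BJ)/def2-SVP, in electronic energy, moves the barrier, counted from the reactant at its lowest located minimum, by 0.4 kcal/mol, which counts as about the same. With the second model for that solvent, going from the gas phase to the SMD (solvation model based on density) continuum model of toluene at B3LYP-D3(BJ)/def2-SVP, in electronic energy, moves the barrier, counted from the reactant at its lowest located minimum, by 0.6 kcal/mol, which counts as about the same.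

Where does the step lead? The step has a reaction energy of 8.4 kcal/mol in electronic energy between the minima at the two ends of the path at B3LYP-D3(BJ)/def2-SVP in the gas phase. It also has a reaction energy of -1.6 kcal/mol in electronic energy between the minima at the two ends of the path at ωB97M-V/def2-TZVP//B3LYP-D3(BJ)/def2-SVP in the gas phase.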